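How high is the barrier to opening this four-membered ring, and how far does that barrier differ from one surrounding to another?

Let us begin with the drawing, `C[Si](C)(C)[C@H:8]1[C:1](=O)[CH:4]=[C:5]1Br>>C[Si](C)(C)/[CH:8]=[C:5](\Br)[CH:4]=[C:1]=O`, and read off what sits where. The reactant's ring holds four carbons: C1, C4, C5 and C8. C1 is the carbonyl carbon, and its oxygen stands outside the ring. C4 carries one hydrogen and is joined to C5 by the ring's double bond. C5 carries the bromine atom. C8 is the saturated ring carbon, a stereocentre, and it carries one hydrogen and the trimethylsilyl group. C8 is bonded to both C1 and C5, so the silyl-bearing carbon stands between the carbonyl carbon and the bromine-bearing carbon.

Now walk along the product, which is an open chain with no ring left. Start at the silyl group and go to C8, which keeps its hydrogen. A double bond leads to C5, which keeps its bromine. A single bond leads to C4, which keeps its hydrogen. Then a double bond leads to C1, which also keeps its double bond to oxygen. C1 therefore has two double bonds, and the end of the chain is a ketene.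

Setting the two drawings side by side shows where the ring opens: at the bond between the carbonyl carbon and the silyl-bearing carbon. One bond breaks and no new bond forms between atoms that were apart. The trimethylsilyl group sits on one end of that breaking bond, and the carbonyl oxygen sits on the other. The bromine stands on C5, one atom away from the silyl-bearing end. Now for the height of the step from the ring to the open chain.

Energies are electronic, at B3LYP-D3(BJ)/def2-SVP; the barrier is counted from the minimum at the reactant end of the path; each number in a solvent rests on single points at the gas-phase geometries and is set against the gas phase; 0.5 kcal/mol or less counts as about the same.

For this ring opening the calculation finds a barrier of 22.5 kcal/mol in the gas phase.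

In the conductor-like model acetonitrile raises the barrier by 1.5 kcal/mol and toluene raises it by 0.8 kcal/mol.

In SMD acetonitrile raises the barrier by 1.8 kcal/mol and toluene raises it by 1.2 kcal/mol.

Which of the two continuum models is used, the conductor-like one or SMD, moves the barrier by no more than 0.5 kcal/mol for either solvent.

Charges are IAO charges.

The labelled atoms are the carbonyl carbon C1, the hydrogen-bearing ring carbon C4, the bromine-bearing C5 and the silyl-bearing C8; at them C1-C8 breaks, C1-C4 rises to a double bond, C5-C8 rises to a double bond and C4-C5 drops to a single bond.

Signs aside, the labelled atoms bear 0.17 e more charge at the transition state than at the reactant end of the path.

In every 100 steps computed alike whose labelled atoms bear over 0.10 e more charge, signs aside, at the transition state, acetonitrile in the conductor-like model lowers the barrier in 64, raises it in 16 and leaves it about the same in 20: this step belongs to the 16 with the higher barrier; in SMD acetonitrile raises this step's barrier.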